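When `C[C:7](C)=[N+:4]=[N-:3]` meets `C/C=C\C1OCCO1`, which carbon of the double bond ends up bonded to C7?

Start with what the structures show. In `C[C:7](C)=[N+:4]=[N-:3]`, C7 carries two methyl groups and a double bond to N4, and N4 has a double bond to the terminal N3. The formal plus charge stands on N4 and the formal minus charge on N3. In `C/[CH:2]=[CH:6]\C1OCCO1`, the double bond runs between C2 and C6. C2 bears a methyl group and C6 bears a ring holding two oxygens. The two ends of that double bond carry different groups, so two products can be drawn.

What does each path make? Path 1 is `C[C:7](C)=[N+:4]=[N-:3].C/[CH:2]=[CH:6]\C1OCCO1>>C[C:7]1(C)[N:4]=[N:3][C@@H:6](C2OCCO2)[C@H:2]1C`. Here C7-C2 forms and N3-C6 forms, which places the methyl-bearing carbon beside C7 and the carbon with the oxygen ring beside N3. Path 2 is `C[C:7](C)=[N+:4]=[N-:3].C/[CH:2]=[CH:6]\C1OCCO1>>C[C:7]1(C)[N:4]=[N:3][C@H:2](C)[C@@H:6]1C1OCCO1`. Here C7-C6 forms and N3-C2 forms, which swaps those two positions. On each path, C7-N4 drops to a single bond and C2-C6 drops to a single bond. Each product keeps the two methyl groups together on one ring carbon, and in each a ring of five atoms closes.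

Three questions stay open. Do the two new bonds of a path grow at one pace? How high is each barrier? And what tells the two transition states apart?

The pace comes first, and it needs a convention: bond orders are Wiberg bond orders in the IAO basis and charges are IAO charges, at B3LYP-D3(BJ)/def2-SVP. For the new bonds of the first path, the calculation finds that at the transition state of path 1, C7-C2 and N3-C6 are about equally far along. The second path has its own answer: at the transition state of path 2, C7-C6 and N3-C2 are about equally far along. As for the position of the saddle points along the paths, the transition state is early in both paths.

Now the barriers, both counted from the same pair of molecules. Unless something else is named, barriers are counted from the separated molecules and given in electronic energy, in the gas phase, at ωB97M-V/def2-TZVP//B3LYP-D3(BJ)/def2-SVP. In the calculation, from path 1 to path 2 the barrier in electronic energy above the separated molecules at ωB97M-V/def2-TZVP//B3LYP-D3(BJ)/def2-SVP in the gas phase goes down by 1.3 kcal/mol, from 11.7 kcal/mol to 10.4 kcal/mol. That gap gives the verdict: path 2 is favoured over path 1, of the paths computed.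

What about the two products themselves? Set side by side, the reaction energy in electronic energy between the separate, relaxed molecules of the two sides at ωB97M-V/def2-TZVP//B3LYP-D3(BJ)/def2-SVP in the gas phase on path 1, -44.6 kcal/mol, is higher than that on path 2, -46.1 kcal/mol.

Do the two transition states stand at different stages of bond change? The two paths are about the same in the mean share of their change in bond order that the two forming bonds have made, the charge on C7 and the charge on N3, all at the transition state.

How evenly are the two new bonds shared out on each path? The synchronicity at the transition state of path 2, 0.98, is larger than that at the transition state of path 1, 0.92.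

And how does charge sit on the two carbons of the old double bond? Path 1 shows -0.15 e on C2 at the transition state of path 1 and -0.19 e on C6. Path 2 shows -0.19 e on C6 at the transition state of path 2 and -0.13 e on C2.

One last question concerns the method used for the geometries: what barriers does it give on its own? The barrier in electronic energy above the separated molecules at B3LYP-D3(BJ)/def2-SVP in the gas phase on path 1, 7.1 kcal/mol, and that on path 2, 6.2 kcal/mol, are about the same.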